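The forecaster thought of a cycloaddition in which a three-atom unit adds across a triple bond and closes a ring in one go. Notes to myself on how that reasoning went, then what the calculation says.

What the drawings give. Partner A is `[O-:8][N+:5]#[C:7]c1ccc(F)cc1`, which bears N5, C7 and O8, and partner B is `C[C:4]#[C:6]OC`, which bears C4 and C6. The whole step is `Fc1ccc([C:7]#[N+:5][O-:8])cc1.CO[C:6]#[C:4]C>>CO[c:6]1[c:7](-c2ccc(F)cc2)[n:5][o:8][c:4]1C`. Two new bonds are needed: C7-C6 forms, and O8-C4 forms. The product `CO[c:6]1[c:7](-c2ccc(F)cc2)[n:5][o:8][c:4]1C` has a five-membered ring, with the methoxy group on C6, the methyl group on C4 and the fluorophenyl group on C7. No bond is marked as breaking.

Now the forecast itself. The forecaster reasoned that the methoxy group on C6 would push electron density toward C4. It reasoned that C4 would then be the nucleophilic end of the alkyne and C6 the electrophilic end. The forecaster pictured C7 as the electrophilic atom and O8 as the nucleophilic atom of the other molecule. In this orientation like would be paired with like at both new bonds, and the forecaster expected that mismatch to push the barrier up. Against that, the forecaster argued that the strongly downhill ring formation and the cheap bending of a linear three-atom unit should keep the barrier from getting out of hand. On geometry, the forecaster assumed that the carbon-carbon contact would be somewhat tighter than the carbon-oxygen contact, because the carbon of the three-atom unit should carry the larger coefficient and should overlap better. It thought that the methoxy group would not reverse this. With both contacts still long and the reaction strongly downhill, the saddle point was expected to sit early on the path.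

On to the computed structure, geometry before energy. The reacting atoms form a ring of five atoms at the saddle point, and the path has a single stage. The carbon-carbon contact is where I look to begin with: the optimised saddle point has a C7-C6 distance of 2.23 Å at the transition state. The forecast of 2.20 Å for C7-C6 is 0.03 Å shorter than the calculated value and counts as a hit. For reference, the finished ring shows a C7-C6 distance of 1.44 Å at the product end of the path. The other contact comes out as an O8-C4 distance of 2.38 Å at the transition state. For this oxygen-carbon separation, the forecast of 2.35 Å for O8-C4 is 0.03 Å shorter than the calculated value and counts as a hit. In the finished ring there is an O8-C4 distance of 1.36 Å at the product end of the path.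

How far has the bonding come at that point? A convention to fix here: by bond order is meant the Wiberg bond order in the IAO basis, by charge the IAO charge, at B3LYP-D3(BJ)/def2-SVP. Counted that way, C7-C6 stands at 21% of its change in bond order at the transition state, and O8-C4 stands at 16% of its change in bond order. As a single figure, the two forming bonds have made 19% of their change in bond order on average. The triple bond of partner B stands at a C6-C4 bond order of 2.44. Regarding where the saddle point lies on the path: the blind forecast that the transition state would be early holds: the transition state is early.

Energies need their convention too: unless something else is named, an energy here is an electronic energy at ωB97M-V/def2-TZVP on geometries from B3LYP-D3(BJ)/def2-SVP in the gas phase, and a barrier is counted from the complex of the two partners. The end-to-end change is a reaction energy in electronic energy between the minima at the two ends of the path at ωB97M-V/def2-TZVP//B3LYP-D3(BJ)/def2-SVP in the gas phase that comes to -81.7 kcal/mol. I also want two other functionals on the page for later. The geometry level itself gives a barrier in electronic energy above the complex of the two partners at B3LYP-D3(BJ)/def2-SVP in the gas phase that comes to 18.7 kcal/mol. Another functional yields a barrier in electronic energy above the complex of the two partners at M06-2X/6-31G(d)//B3LYP-D3(BJ)/def2-SVP in the gas phase that comes to 21.3 kcal/mol. The reference number for these notes is a barrier in electronic energy above the complex of the two partners at ωB97M-V/def2-TZVP//B3LYP-D3(BJ)/def2-SVP in the gas phase that comes to 21.0 kcal/mol. The blind forecast of 17.0 kcal/mol for the barrier in electronic energy above the complex of the two partners at ωB97M-V/def2-TZVP//B3LYP-D3(BJ)/def2-SVP in the gas phase lies 4.0 kcal/mol under the calculated value.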